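What can be said before any calculation? Only what the drawing shows, so the drawing comes first. The reaction is `C[N:1](C)[CH2:7][CH2:5][C:9]#N>>[CH2:5]=[CH2:7].C[N:1](C)[C:9]#N`. N1 carries two methyl groups and the methylene carbon C7. C7 is joined to a second methylene carbon, C5, and C5 carries the cyano group through its carbon C9. The chain is open, and the reactant as drawn holds no ring. On the right stand `[CH2:5]=[CH2:7]`, built from C5 and C7, and `C[N:1](C)[C:9]#N`, which keeps both methyl groups on N1 and now has the cyano carbon C9 bound directly to N1.

Which bonds have to change? N1-C9 forms, C5-C9 breaks, C7-N1 breaks, and C7-C5 rises to a double bond. The reacting atoms N1, C9, C5 and C7 make up a ring of four atoms at the transition state. The drawing settles this much and stops there: timing and cost are still open.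

The forecaster reasoned that N1 should use its lone pair on C9 at the outset, and that C5-C9 would weaken as the new bond grew. C7-N1 was expected to go last, once C5 carried partial carbanion character. The forecaster concluded that the path would run in two recognisable stages through a single saddle point. The forecaster reasoned that two strong bonds would be lost for one new carbon-nitrogen bond and a pi bond. It reasoned that the four-centred geometry would add to the cost, and it guessed a figure for the barrier. It expected the transition state to lie late, with the new bond nearly made.

All of that needs testing, and three things have to be known: where the atoms stand along the way, where the top of the climb lies, and how high it is. Before any number can mean anything, the terms have to be fixed. Here the level is B3LYP-D3(BJ)/def2-SVP in the gas phase and the energies are given in electronic energy, unless something else is named; a barrier is counted from the minimum at the reactant end of the path, and charges are IAO charges and bond orders are Wiberg bond orders in the IAO basis.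

The things to watch are the distances and bond orders of N1-C9, C5-C9 and C7-N1. Where do these stand at the opening of the stretch in which the bonds change? In the calculation, at 1% of the stretch of the path in which the bonds change the electronic energy at B3LYP-D3(BJ)/def2-SVP in the gas phase is 20.3 kcal/mol above the minimum at the reactant end of the path, with N1-C9 at 2.12 Å (bond order 0.11), C5-C9 at 1.48 Å (1.03), C7-N1 at 1.46 Å (1.00).

One point says little, so a sceptic asks for another. What do the same bonds look like close to the middle of that stretch, with the energy beside them? Computed along the path, at 49% of that stretch the energy is 71.4 kcal/mol, with N1-C9 at 1.55 Å (bond order 0.75), C5-C9 at 1.62 Å (0.80), C7-N1 at 1.97 Å (0.64). At 49% of that stretch the path is not yet at its end: the energy there lies 48.5 kcal/mol above the minimum at the product end of the path. The calculation gives a 22.9 kcal/mol reaction energy in electronic energy between the minima at the two ends of the path at B3LYP-D3(BJ)/def2-SVP in the gas phase.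

Where, then, is the top of the climb, and how high is it? The transition state lies at 63% of the stretch of the path in which the bonds change. At that saddle point the climb comes out as a barrier of 74.8 kcal/mol in electronic energy above the minimum at the reactant end of the path at B3LYP-D3(BJ)/def2-SVP in the gas phase. Beside it stands a barrier of 82.2 kcal/mol in electronic energy above the minimum at the reactant end of the path at ωB97M-V/def2-TZVP//B3LYP-D3(BJ)/def2-SVP in the gas phase. As for the height, the blind forecast of 55.0 kcal/mol for the barrier in electronic energy above the minimum at the reactant end of the path at B3LYP-D3(BJ)/def2-SVP in the gas phase came out 19.8 kcal/mol too low.

Height alone cannot say how far each bond has come at the top, so the bonds have to be compared there. What does the saddle point hold? At the transition state, C5-C9 is less advanced than N1-C9, and C7-N1 is further along than C5-C9 at the transition state. The position of the saddle point comes next: the blind forecast that the transition state would be late does not hold: judged by how far the bond changes have come, the transition state is central.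

A comparison at one place is still thin evidence. What does the whole stretch say, bond by bond? N1-C9 reaches half of its change at 39% of the stretch of the path in which the bonds change. Next, C7-N1 reaches half of its change at 56% of that stretch. For the remaining bond, C5-C9 reaches half of its change at 68% of that stretch. On this measure the forecast that C7-N1 would go last does not hold: C5-C9 comes after it. Read across the path, along the path C5-C9 lags behind N1-C9. The blind forecast that N1-C9 would change before C7-N1 along the path has the numbers leaning in its favour: they put N1-C9 ahead, though not by enough on every measure for a firm call.

One question is left. Is there a single sweep of change along the path, or are there separate parts? The forecast that the path would run in two stages does not hold: along the path the bonds change in one stage.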